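Start with the groups on the reacting atoms of `[CH:3]#[CH:9].CO[B:5](OC)[Cl:6]>>CO[B:5](OC)/[CH:3]=[CH:9]\[Cl:6]`. What does boron carry? B5 bears two methoxy groups and the chlorine Cl6. And the other molecule? It is ethyne: C3 and C9 are joined by a triple bond, and each carbon carries one hydrogen. The step drawn here, read from left to right, is a haloboration of an alkyne, boron and the halogen adding to one side over four centres. Which bonds change between these atoms? B5-Cl6 breaks, while C3-B5 and C9-Cl6 form. What is new in the product? C3-C9 is now a double bond, with boron and its two methoxy groups on C3 and chlorine on C9, the two standing cis as drawn. Gas phase, electronic energies, barriers from the separated molecules; the geometries come from B3LYP-D3(BJ)/def2-SVP. This step's barrier reads 29.0 kcal/mol at B3LYP-D3(BJ)/def2-SVP and 33.0 kcal/mol at B3LYP-D3(BJ)/def2-TZVP, a move by +4.0 kcal/mol. The median move among 87 steps of its class computed alike is +4.1 kcal/mol; eight of ten are found in the span from +2.8 kcal/mol to +5.2 kcal/mol: this step lies inside that span. What carries over to a next step computed alike is the barrier at B3LYP-D3(BJ)/def2-SVP plus the class's median, with an allowance of 1.3 kcal/mol, as an estimate of the barrier at B3LYP-D3(BJ)/def2-TZVP: in the class itself that held for eight of ten or more of the steps. Taken as it is, this step's barrier at B3LYP-D3(BJ)/def2-SVP misses the one at B3LYP-D3(BJ)/def2-TZVP by 4.0 kcal/mol; counting the median in, the sum is 33.1 kcal/mol, the distance 0.1 kcal/mol: within the allowance. The 87 steps counted include this step.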